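Both reactants are four-membered rings: `CC(=O)[C:9]1=[N:1][C@@H:7](C)[CH2:5]1` for the acetyl member and `C[C@@H:7]1[CH2:5][C:9](c2c(F)c(F)c(F)c(F)c2F)=[N:1]1` for the pentafluorophenyl member. Each has a double bond between C9 and N1, a methyl group on C7 and a methylene at C5. The one change is the group on C9, acetyl in one member and pentafluorophenyl in the other. That group therefore sits directly on an atom whose bonds change. The ring opens as drawn in `CC(=O)[C:9]1=[N:1][C@@H:7](C)[CH2:5]1>>CC(=O)[C:9](/[N:1]=[CH:7]/C)=[CH2:5]`. C5-C7 breaks, C5-C9 rises to a double bond, N1-C7 rises to a double bond and C9-N1 drops to a single bond.

The forecaster reasoned that a group on C9 would act through its conjugation with the four opening ring atoms and with the open product. It pictured the acetyl group staying coplanar with the C9-N1 double bond as the ring opens. The forecaster thought this carbonyl would draw density from the developing pi system and ease the opening. It reasoned that the ortho fluorines would twist the pentafluorophenyl ring out of the imine plane. To the forecaster, that twisted ring would give the transition state less help than the acetyl group. The forecaster expected the acetyl member to have the lower barrier and guessed a figure for the gap.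

Unless something else is named, an energy here is an electronic energy at ωB97M-V/def2-TZVP on geometries from B3LYP-D3(BJ)/def2-SVP in the gas phase, and a barrier is counted from the reactant at its lowest located minimum. The blind forecast that the acetyl member would have the lower barrier holds: the barrier in electronic energy above the reactant at its lowest located minimum at ωB97M-V/def2-TZVP//B3LYP-D3(BJ)/def2-SVP in the gas phase for the acetyl member, 33.9 kcal/mol, is lower than that for the pentafluorophenyl member, 35.0 kcal/mol. Concerning the size of the gap, the blind forecast of 1.5 kcal/mol for the gap by which the acetyl member would lie below the other, both barriers taken in electronic energy above the reactant at its lowest located minimum at ωB97M-V/def2-TZVP//B3LYP-D3(BJ)/def2-SVP in the gas phase, came out 0.4 kcal/mol too large, which counts as a hit. From one member to the other, the barrier in electronic energy above the reactant at its lowest located minimum at ωB97M-V/def2-TZVP//B3LYP-D3(BJ)/def2-SVP in the gas phase of the acetyl member lies 1.1 kcal/mol below that of the pentafluorophenyl member.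

Now to the transition state of each member. The group stands on C9, C9 is bonded to C5, and C5 is the atom that parts from C7. The bond to ask about is therefore C5-C7. The bond orders are of Wiberg's kind, in the IAO basis, at B3LYP-D3(BJ)/def2-SVP. For this breaking bond, the share of its change in bond order that C5-C7 has made at the transition state of the pentafluorophenyl member, 45%, and that at the transition state of the acetyl member, 44%, are about the same. Along the path as a whole, the transition state is central in both members.

The step ends at the open chains, `[CH2:5]=[C:9](/[N:1]=[CH:7]/C)C(C)=O` for acetyl and `[CH2:5]=[C:9](/[N:1]=[CH:7]/C)c1c(F)c(F)c(F)c(F)c1F` for pentafluorophenyl, each with a methylene end on C9. Between these ends and their rings, the reaction energy in electronic energy between the separate, relaxed molecules of the two sides at ωB97M-V/def2-TZVP//B3LYP-D3(BJ)/def2-SVP in the gas phase for the pentafluorophenyl member, -2.2 kcal/mol, is higher than that for the acetyl member, -3.8 kcal/mol.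

A second pair of barriers stands beside the first: the barrier in electronic energy above the reactant at its lowest located minimum at B3LYP-D3(BJ)/def2-SVP in the gas phase for the acetyl member, 31.1 kcal/mol, is lower than that for the pentafluorophenyl member, 32.6 kcal/mol.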